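The lactone `C[c:8]1c(=O)o[cH:3][cH:1][cH:5]1` has a six-membered ring. A methyl group sits on C8, and C3 is bonded to the ring oxygen. The alkyne `OC[C:2]#[CH:6]` has a hydrogen on C6 and a hydroxymethyl group on C2, and the alkyne `FC(F)(F)[C:2]#[CH:6]` has a trifluoromethyl group in that place. The reaction `C[c:8]1c(=O)o[cH:3][cH:1][cH:5]1.OC[C:2]#[CH:6]>>C[C@@:8]12C(=O)O[C@@H:3]([CH:1]=[CH:5]1)[C:2](CO)=[CH:6]2` forms two bonds, C8-C6 and C3-C2, and the same two bonds form in `C[c:8]1c(=O)o[cH:3][cH:1][cH:5]1.FC(F)(F)[C:2]#[CH:6]>>C[C@:8]12C(=O)O[C@H:3]([CH:1]=[CH:5]1)[C:2](C(F)(F)F)=[CH:6]2`. The one change stands directly on C2, an atom that gains a bond.

The forecaster reasoned that the lactone would supply electrons to the alkyne. It thought that the hydroxymethyl group would do little to the empty orbital of the alkyne. The forecaster argued that the trifluoromethyl group would pull that orbital down and improve its overlap with the filled orbital of the lactone. It expected a contact of the hydroxyl group with the lactone oxygen to recover some energy, and it judged that this would soften the electronic effect without overturning it. The forecaster concluded that the trifluoromethyl member would have the lower barrier, and it guessed a size for the gap.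

What follows is electronic energy at ωB97M-V/def2-TZVP on geometries from B3LYP-D3(BJ)/def2-SVP in the gas phase wherever nothing else is named, with each barrier counted from the separated molecules. The blind forecast that the trifluoromethyl member would have the lower barrier holds: the barrier in electronic energy above the separated molecules at ωB97M-V/def2-TZVP//B3LYP-D3(BJ)/def2-SVP in the gas phase for the hydroxymethyl member, 21.7 kcal/mol, is higher than that for the trifluoromethyl member, 18.5 kcal/mol. On the size of the gap, the blind forecast of 2.5 kcal/mol for the gap by which the trifluoromethyl member would lie below the other, both barriers taken in electronic energy above the separated molecules at ωB97M-V/def2-TZVP//B3LYP-D3(BJ)/def2-SVP in the gas phase, came out 0.7 kcal/mol too small, which counts as a hit. As one difference between the members, the barrier in electronic energy above the separated molecules at ωB97M-V/def2-TZVP//B3LYP-D3(BJ)/def2-SVP in the gas phase of the hydroxymethyl member lies 3.2 kcal/mol above that of the trifluoromethyl member.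

Attention now turns to the two transition states. The bond orders are of Wiberg's kind, in the IAO basis and the charges are IAO charges, at B3LYP-D3(BJ)/def2-SVP. The varied group stands on C2, and the bond that forms at this atom is C3-C2. The two members are about the same in the C3-C2 distance, the charge on C8 and the charge on C3, all at the transition state. The other forming bond is C8-C6, at the hydrogen-bearing end of the alkyne. C8-C6 at the transition state of the hydroxymethyl member, 2.25 Å, is shorter than that bond at the transition state of the trifluoromethyl member, 2.29 Å. Inside one structure, C3-C2 at the transition state of the hydroxymethyl member, 2.20 Å, is shorter than C8-C6, 2.25 Å; inside the other, C8-C6 at the transition state of the trifluoromethyl member, 2.29 Å, is longer than C3-C2, 2.19 Å. Measured by progress along each bond, at the transition state of the trifluoromethyl member, C3-C2 and C8-C6 are about equally far along, and at the transition state of the hydroxymethyl member, C3-C2 and C8-C6 are about equally far along. The transition state is early in both members. At the end of the step, the reaction energy in electronic energy between the separate, relaxed molecules of the two sides at ωB97M-V/def2-TZVP//B3LYP-D3(BJ)/def2-SVP in the gas phase for the hydroxymethyl member, -40.1 kcal/mol, is higher than that for the trifluoromethyl member, -45.0 kcal/mol.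

The alkyne carbons remain. On C2, the atom that carries the varied group, the charge on C2 at the transition state of the hydroxymethyl member, -0.06 e, is more positive than that at the transition state of the trifluoromethyl member, -0.11 e. The atom bearing hydrogen is C6, and there the charge on C6 at the transition state of the trifluoromethyl member, -0.15 e, is more positive than that at the transition state of the hydroxymethyl member, -0.21 e. Does the charge on C6 go along with the barrier in this pair?

In this pair the lower barrier in electronic energy above the separated molecules at ωB97M-V/def2-TZVP//B3LYP-D3(BJ)/def2-SVP in the gas phase goes with the less negative charge on C6 at the transition state.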